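`C/[CH:4]=[CH:1]/[CH2:3][CH2:8]/[CH:7]=[CH:2]/c1cccc(F)c1`

Reading the drawing first: C4 carries a methyl group and C2 carries a fluorophenyl ring. Each of these carbons is the outer end of a double bond, C4-C1 on one side and C7-C2 on the other. C3 and C8 are the two methylene carbons joining the halves. The reaction as drawn: `C/[CH:4]=[CH:1]/[CH2:3][CH2:8]/[CH:7]=[CH:2]/c1cccc(F)c1>>C[C@@H:4]([CH:1]=[CH2:3])[C@@H:2](c1cccc(F)c1)[CH:7]=[CH2:8]`. The step drawn here, read from left to right, is a Cope rearrangement. C3-C8 breaks and C4-C2 forms. C4-C1 drops to a single bond, C7-C2 drops to a single bond, C1-C3 rises to a double bond and C8-C7 rises to a double bond. At the transition state the reacting atoms form a ring of six atoms, in a chair.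

The forecaster reasoned that the conjugation with the ring is lost and that two internal double bonds become terminal ones. The step should therefore run uphill, with each lost alkyl substituent and the lost conjugation adding to the cost. For the barrier the forecaster reasoned from the unsubstituted parent in the chair. The aryl group should ease the climb somewhat by delocalizing what develops at its carbon, but the same conjugation should steady the reactant, and the uphill balance should push the transition state later and higher. On balance the barrier should sit slightly above the parent value.

So how high is the barrier, and which barrier? For the numbers, energies are given in electronic energy at ωB97M-V/def2-TZVP//B3LYP-D3(BJ)/def2-SVP in the gas phase and a barrier is counted from the reactant at its lowest located minimum, unless something else is named. The climb to the saddle point comes out as a barrier of 39.3 kcal/mol at ωB97M-V/def2-TZVP//B3LYP-D3(BJ)/def2-SVP in the gas phase, in electronic energy, above the reactant at its lowest located minimum. The blind forecast of 35.0 kcal/mol for the barrier in electronic energy above the reactant at its lowest located minimum at ωB97M-V/def2-TZVP//B3LYP-D3(BJ)/def2-SVP in the gas phase came out 4.3 kcal/mol too low.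

Now the other kinds of energy, one at a time. Zero-point energy comes in with a barrier of 38.1 kcal/mol at ωB97M-V/def2-TZVP//B3LYP-D3(BJ)/def2-SVP in the gas phase, in electronic energy with zero-point energy, above the reactant at its lowest located minimum. The enthalpy of activation is the difference in enthalpy between the transition state and the reactant, with the thermal terms counted on top of the zero-point energy. Enthalpy brings a barrier of 37.5 kcal/mol at ωB97M-V/def2-TZVP//B3LYP-D3(BJ)/def2-SVP in the gas phase, in enthalpy, above the reactant at its lowest located minimum. Free energy comes next, with all modes harmonic, as a barrier of 40.5 kcal/mol at ωB97M-V/def2-TZVP//B3LYP-D3(BJ)/def2-SVP in the gas phase, in free energy (harmonic, 1 atm), above the reactant at its lowest located minimum. The other standard state shows a barrier of 40.5 kcal/mol at ωB97M-V/def2-TZVP//B3LYP-D3(BJ)/def2-SVP in the gas phase, in free energy (harmonic, 1 M), above the reactant at its lowest located minimum. Treating the low modes separately brings a barrier of 39.5 kcal/mol at ωB97M-V/def2-TZVP//B3LYP-D3(BJ)/def2-SVP in the gas phase, in free energy (low modes after Grimme, 1 atm), above the reactant at its lowest located minimum. The same treatment at the other standard state has a barrier of 39.5 kcal/mol at ωB97M-V/def2-TZVP//B3LYP-D3(BJ)/def2-SVP in the gas phase, in free energy (low modes after Grimme, 1 M), above the reactant at its lowest located minimum.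

Where does the count start? The minimum at the reactant end of the path is a starting point of its own, and from there the calculation has a barrier of 39.1 kcal/mol at ωB97M-V/def2-TZVP//B3LYP-D3(BJ)/def2-SVP in the gas phase, in electronic energy, above the minimum at the reactant end of the path.

Last, where the step leads. The path shows a reaction energy of 4.9 kcal/mol at ωB97M-V/def2-TZVP//B3LYP-D3(BJ)/def2-SVP in the gas phase, in electronic energy, between the minima at the two ends of the path. The step also has a reaction energy of 8.0 kcal/mol at B3LYP-D3(BJ)/def2-SVP in the gas phase, in electronic energy, between the minima at the two ends of the path. The step carries a reaction energy of 5.1 kcal/mol at ωB97M-V/def2-TZVP//B3LYP-D3(BJ)/def2-SVP in the gas phase, in electronic energy, between the reactant and the product, each at its lowest located minimum. The blind forecast of 8.0 kcal/mol for the reaction energy in electronic energy between the reactant and the product, each at its lowest located minimum at ωB97M-V/def2-TZVP//B3LYP-D3(BJ)/def2-SVP in the gas phase came out 2.9 kcal/mol too high.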